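Two bonds have to be made in `O=[C:8]=[C:6](F)F.COC(OC)[C:1]#[CH:9]>>COC(OC)[C:1]1=[CH:9][C:6](F)(F)[C:8]1=O`: C6-C9 and C8-C1. C6 carries the two fluorines, C8 carries the oxygen, C1 carries the dimethoxymethyl group and C9 carries a hydrogen. C6-C8 drops to a single bond. C1-C9 is a triple bond on the left and a double bond on the right. The product `COC(OC)C1=CC(F)(F)C1=O` holds a four-membered ring.

As drawn, from left to right, this step is a [2+2] cycloaddition of a ketene with an alkyne to a cyclobutenone.

How high is the saddle point between the two ends of this path, from where is that height counted, and how does the number move with level and medium? A barrier needs a convention before it can be quoted. For this text, here the level is ωB97M-V/def2-TZVP//B3LYP-D3(BJ)/def2-SVP in the gas phase, energies are told in electronic energy and a barrier is measured from the separated molecules, save where something else is named. On that footing the calculation finds an 8.3 kcal/mol barrier at ωB97M-V/def2-TZVP//B3LYP-D3(BJ)/def2-SVP in the gas phase, in electronic energy, above the separated molecules.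

Does that zero stand alone? The partners `O=C=C(F)F` and `C#CC(OC)OC` can be counted as separate molecules, or as the complex they form at the reactant end of the path. The same saddle point also carries a 13.1 kcal/mol barrier at ωB97M-V/def2-TZVP//B3LYP-D3(BJ)/def2-SVP in the gas phase, in electronic energy, above the complex of the two partners.

How far apart do the two zeros lie where the geometries were made? Counted from the complex of the two partners the barrier in electronic energy at B3LYP-D3(BJ)/def2-SVP in the gas phase is 7.3 kcal/mol higher than counted from the separated molecules. One caution: in a basis of this size each partner borrows the other's basis functions once the two are close, which lowers the complex and the transition state by a few kcal/mol against the separated molecules (basis-set superposition).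

What happens when the structures stay put and only the level changes? With the saddle point and the minima on both sides kept as optimised at B3LYP-D3(BJ)/def2-SVP, the barrier in electronic energy above the separated molecules in the gas phase comes to 3.2 kcal/mol at B3LYP-D3(BJ)/def2-SVP, 5.9 kcal/mol at B3LYP-D3(BJ)/def2-TZVP, 6.8 kcal/mol at ωB97X-D/def2-SVP, 9.5 kcal/mol at ωB97X-D/def2-TZVP and 8.3 kcal/mol at ωB97M-V/def2-TZVP.

How large is each shift against the level of the geometries? Changing the basis set and keeping the functional, set against B3LYP-D3(BJ)/def2-SVP, B3LYP-D3(BJ)/def2-TZVP//B3LYP-D3(BJ)/def2-SVP raises the barrier, counted from the separated molecules, by 2.7 kcal/mol; both barriers are in electronic energy in the gas phase. Changing the functional and keeping the basis set, set against B3LYP-D3(BJ)/def2-SVP, ωB97X-D/def2-SVP//B3LYP-D3(BJ)/def2-SVP raises the barrier, counted from the separated molecules, by 3.6 kcal/mol; both barriers are in electronic energy in the gas phase. Changing both, set against B3LYP-D3(BJ)/def2-SVP, ωB97X-D/def2-TZVP//B3LYP-D3(BJ)/def2-SVP raises the barrier, counted from the separated molecules, by 6.3 kcal/mol; both barriers are in electronic energy in the gas phase.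

And with a continuum around the molecules? The first medium comes in two models. At B3LYP-D3(BJ)/def2-SVP, in electronic energy, a conductor-like polarizable continuum model of toluene in place of the gas phase moves the barrier, counted from the separated molecules, by 0.5 kcal/mol: the two values count as about the same. In its second model, at B3LYP-D3(BJ)/def2-SVP, in electronic energy, the SMD (solvation model based on density) continuum model of toluene in place of the gas phase lowers the barrier, counted from the separated molecules, by 1.2 kcal/mol. The other medium is treated the same way. At B3LYP-D3(BJ)/def2-SVP, in electronic energy, a conductor-like polarizable continuum model of acetonitrile in place of the gas phase moves the barrier, counted from the separated molecules, by 1.0 kcal/mol: the two values count as about the same. In its second model, at B3LYP-D3(BJ)/def2-SVP, in electronic energy, the SMD (solvation model based on density) continuum model of acetonitrile in place of the gas phase lowers the barrier, counted from the separated molecules, by 1.8 kcal/mol.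

Where does the step lead?

The step has a reaction energy of -68.4 kcal/mol at ωB97M-V/def2-TZVP//B3LYP-D3(BJ)/def2-SVP in the gas phase, in electronic energy, between the minima at the two ends of the path. It also shows a reaction energy of -66.3 kcal/mol at B3LYP-D3(BJ)/def2-SVP in the gas phase, in electronic energy, between the minima at the two ends of the path.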